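How high is the barrier when this tetrazole gives off dinitrogen, and which bonds change on the way?

Good question, and the drawing is the place to start, with the groups on the reacting atoms: `C[c:8]1[n:1][n:4][n:3](C2CCCC2)[n:2]1>>C[C:8]#[N+:2][N-:3]C1CCCC1.[N:1]#[N:4]`. A methyl group sits on C8 and a cyclopentyl group sits on N3. As drawn, from left to right, this step is a loss of dinitrogen from a 2,5-disubstituted tetrazole to a nitrile imine.

Let us read the reactant, `C[c:8]1[n:1][n:4][n:3](C2CCCC2)[n:2]1`, slowly. Its ring has five members, one carbon and four nitrogens. Going round it from the carbon, the sequence is C8, N1, N4, N3, N2, and N2 is bonded back to C8. C8 has three neighbours: the ring nitrogens N1 and N2, and the methyl group. N3 is bonded to N4 and N2 and carries the cyclopentyl group, a saturated ring of five carbons joined through one of them. N1, N4 and N2 carry no substituent, and the reactant as drawn has no formal charges.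

Now the changes. Two bonds of the ring break, C8-N1 and N3-N4. With those two gone, N1 and N4 make up one fragment, and C8, N2 and N3 make up the other, along with the methyl and cyclopentyl groups. The other two bonds that change, C8-N2 and N4-N1, are ring bonds already present in the reactant, and each of them changes its order. No bond forms between atoms that were unconnected, and the bonds within the methyl and cyclopentyl groups stay as drawn.

The products have no tetrazole ring. `C[C:8]#[N+:2][N-:3]C1CCCC1` is an open chain with a triple bond at C8-N2, a positive formal charge on N2 and a negative formal charge on N3, and C8 now bears the methyl group and N2 alone. `[N:1]#[N:4]` is dinitrogen, with a triple bond at N4-N1.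

B3LYP-D3(BJ)/def2-SVP for energies, geometries and harmonic frequencies alike, an ideal gas at 298.15 K and 1 atm; in this class one molecule passes through the saddle point, and barriers count from the minimum at the reactant end of the path. From electronic to Gibbs free energy a barrier adds three changes: zero-point energy, thermal enthalpy, and entropy times minus the temperature. This reaction's barrier: 44.4 kcal/mol in electronic energy, 39.9 kcal/mol in free energy; the correction is -4.5 kcal/mol. The entropy term alone comes to -1.3 kcal/mol: a single molecule keeps its translation and nearly all its rotation on the way to the saddle point. Over 56 counted reactions of the class: a median of -4.3 kcal/mol, -4.9 kcal/mol to -3.9 kcal/mol for four in five; here it lies inside that range. Taking 4.3 kcal/mol off the electronic barrier of each of these reactions gave the one in free energy to within 0.6 kcal/mol in at least four cases in five: the margin to keep. What the median correction gives here, 40.1 kcal/mol, misses the computed 39.9 kcal/mol by 0.2 kcal/mol: inside the margin.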